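The forecaster saw the structures and the bonds that change; it saw no number of the calculation. What stands on the two sides?

`c1c(Br)cc(cc1)C(=O)N1C[C@@H]2[N:5](CCC[C@@H]2C1)C.[CH3:9][Br:7]>>c1ccc(cc1Br)C(=O)N1C[C@@H]2[C@@H]([N+:5]([CH3:9])(CCC2)C)C1.[Br-:7]`

What happens here is a substitution of halide by a tertiary amine. In the substrate, N5 is a ring nitrogen carrying a methyl group, and its six-membered ring is fused to a five-membered ring. The second ring nitrogen bears the carbonyl of a bromobenzoyl group, and that aryl bromine stands unchanged on both sides. C9 is the methyl carbon of the bromomethane. N5-C9 forms and C9-Br7 breaks, which gives N5 a formal positive charge in the product and leaves bromide as a separate anion.

What barrier might such a step have? The forecaster reasoned that two neutral partners would become a charge-separated pair. It expected only their mutual attraction and the molecule's polarisability to stabilise that separation. It thought bromide would be a good leaving group. The forecaster assumed that the alkyl groups on N5 would spread the growing positive charge. It also judged that the branched ring-fusion carbon next to N5 would add some resistance to the incoming methyl group. The amide and the bromoaryl ring might help stabilise the ion pair, the forecaster reasoned, though contacts in the reference state could offset part of that help.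

What should the two changing bonds look like at the top? The forecaster reasoned that charge separation would need the leaving group far out there. It expected C9-Br7 to be clearly stretched. The forecaster pictured N5-C9 as fairly short, and it expected hindrance to keep that bond somewhat longer than in small amines.

Now the calculation. The geometries and energies were taken from a neural network potential named OrbMol v2. Throughout, values are gas-phase electronic energy, counted from the complex of the two partners, where nothing else is named.

How high is the climb? The calculation yields a 26.3 kcal/mol barrier. The blind guess of 19.0 kcal/mol for the barrier lies 7.3 kcal/mol under the calculated value. One starting conformer stands behind the barrier.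

How far have the two bonds changed at the saddle point? Wiberg bond orders and charges were computed with GFN2-xTB. The optimised structure has N5-C9 with a bond order of 0.39 at the saddle and C9-Br7 with a bond order of 0.55.

How long is the new bond? The geometries show an N5-C9 distance of 1.50 Å at the end of the path and an N5-C9 distance of 1.94 Å at the saddle. The forecast of 2.12 Å for N5-C9 is 0.18 Å longer than the calculated value.

And the bond that breaks? Here the computed structures have a C9-Br7 separation of 1.94 Å in the path's first minimum and a C9-Br7 distance of 2.47 Å at the saddle point. The guess of 2.45 Å for C9-Br7 is 0.02 Å shorter than the calculated value. The potential approximates ωB97M-V/def2-TZVPD.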